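At the reactant end of the path, before any bond has started to change, there are two molecules: the ketene `O=[C:9]=[CH:7]F` and the aldehyde `C[Si](C)(C)OC[CH:8]=[O:3]`. The step as drawn is `O=[C:9]=[CH:7]F.C[Si](C)(C)OC[CH:8]=[O:3]>>C[Si](C)(C)OC[C@H:8]1[C@H:7](F)[C:9](=O)[O:3]1`. As drawn, from left to right, this step is a [2+2] cycloaddition of a ketene with a carbonyl compound to a beta-lactone.

What does the ketene bring to the reaction? Its central carbon, C9, has two double bonds, one to C7 and one to an oxygen atom that carries no label. C9 bears no hydrogen and no substituent. C7 is the other carbon of the ketene, and it bears one fluorine atom and one hydrogen atom. The fluorine therefore stands directly on a reacting carbon.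

What does the aldehyde bring? Its reacting part is the carbonyl group made up of C8 and O3. O3 has no neighbour except C8. C8 bears one hydrogen atom and a methylene group. That methylene group is bound to an oxygen atom, and this oxygen carries a trimethylsilyl group: a silicon atom with three methyl groups. The silyl ether oxygen is thus separated from C8 by one carbon atom, and the silicon by two atoms.

Which new bonds are needed to join the two molecules? Two bonds form. C7-C8 forms between the fluorine-bearing carbon of the ketene and the carbonyl carbon of the aldehyde. C9-O3 forms between the central carbon of the ketene and the carbonyl oxygen of the aldehyde.

What becomes of the double bonds that are there at the start? No bond breaks outright. C7-C9 drops to a single bond, and C8-O3 drops to a single bond. The double bond from C9 to the unlabelled oxygen remains as drawn, and it becomes the carbonyl group of the lactone.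

What stands at the product end? The product is `C[Si](C)(C)OC[C@@H:8]1[O:3][C:9](=O)[C@H:7]1F`, and its ring has four members: C8, C7, C9 and O3, with O3 bound back to C8. C7 keeps its fluorine and hydrogen atoms, and C8 keeps its hydrogen atom and the methylene group with the silyl ether. Both C7 and C8 are drawn with a defined configuration. Nothing changes in the bonds of the silyl ether arm.

Energies are electronic, at B3LYP-D3(BJ)/def2-SVP in the gas phase, counted from the complex of the two partners; how far a bond has come means the share made of its change in Wiberg bond order between the path's two ends. This step's barrier is 13.3 kcal/mol and its reaction energy -39.4 kcal/mol. The saddle point has C7-C8 at 2.30 Å (bond order 0.26) and C9-O3 at 1.90 Å (bond order 0.34).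

There the two forming bonds have come 30% of their way on the mean; in its class, 342 steps computed alike, the median is 34% and eight of ten lie between 29% and 41%: this step lies at the lower edge of that span, within a point of its end. Of these steps the half with a reaction energy of -30.7 kcal/mol or under has its saddle points at a median of 32%, the other half at 36%: 4 points apart, the more downhill half the less far along, but step by step the tie is weak (a correlation of +0.33 between reaction energy and progress; under +0.50): in this class the two halves do not part clearly; this step is of the more downhill half. Three classes, computed alike and ordered by their median reaction energies, each with that median and, behind it, the median of how far the bonds have come at its saddle points: 123 steps of the kind a 1,3-dipolar cycloaddition of an azomethine ylide to an alkyne: -67.2 kcal/mol, 21%; this step's own class, 342 steps: -30.7 kcal/mol, 34%; 210 steps of the kind an electrocyclic ring opening of a cyclobutene: -9.5 kcal/mol, 45%. Eight of ten or more of the steps of this step's class keep within 7 points of its median; allow for as much on a next step of the class.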